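Read from `C=CC[N:3]=[N+:1]=[N-:2].C[C:5](C)=[CH:4]CC#N>>C=CC[N:3]1[N:1]=[N:2][C:5](C)(C)[C@H:4]1CC#N`, the bonds to be made are N3-C4 and N2-C5. Nothing is broken outright as drawn: C4-C5 drops to a single bond, N3-N1 drops to a single bond, and N1-N2 is drawn double on both sides. N3 is the azide nitrogen that carries the allyl group, N1 the central nitrogen and N2 the terminal one. On the other partner, C4 bears one hydrogen and the cyanomethyl group, while C5 bears two methyl groups. The new ring of the product holds N3, N1, N2, C5 and C4, five atoms in all; the double bond of the allyl group and the cyano group are drawn unchanged on both sides. As drawn, from left to right, this step is a 1,3-dipolar cycloaddition of an azide to an alkene.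

At the saddle point the reacting atoms form a ring of five atoms. This saddle point and the minima on both sides were optimised at B3LYP-D3(BJ)/def2-SVP, and every other level discussed here is a single point on those geometries. How high does the saddle point stand, and how far does that number differ from one level to another? What happens to the reaction energy across the same levels? Here the level is B3LYP-D3(BJ)/def2-SVP in the gas phase, energies are told in electronic energy and a barrier is measured from the separated molecules, save where something else is named. For the climb to the saddle point, the calculation gives a 14.5 kcal/mol barrier in electronic energy above the separated molecules at B3LYP-D3(BJ)/def2-SVP in the gas phase. For the step as a whole there is a -29.3 kcal/mol reaction energy in electronic energy between the separate, relaxed molecules of the two sides at B3LYP-D3(BJ)/def2-SVP in the gas phase.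

The single points begin with B3LYP/6-31G(d). What does it make of the climb? Here the step meets a 23.8 kcal/mol barrier in electronic energy above the separated molecules at B3LYP/6-31G(d)//B3LYP-D3(BJ)/def2-SVP in the gas phase. The two sides of the step are separated by a -19.9 kcal/mol reaction energy in electronic energy between the separate, relaxed molecules of the two sides at B3LYP/6-31G(d)//B3LYP-D3(BJ)/def2-SVP in the gas phase. Going from B3LYP-D3(BJ)/def2-SVP to B3LYP/6-31G(d)//B3LYP-D3(BJ)/def2-SVP, in electronic energy in the gas phase, raises the barrier, counted from the separated molecules, by 9.3 kcal/mol.

Then come PBE0-D3(BJ)/def2-SVP and PBE0-D3(BJ)/def2-TZVP, one functional in two basis sets. For the saddle point, the first of this pair yields a 14.7 kcal/mol barrier in electronic energy above the separated molecules at PBE0-D3(BJ)/def2-SVP//B3LYP-D3(BJ)/def2-SVP in the gas phase. The step as a whole comes out as a -36.4 kcal/mol reaction energy in electronic energy between the separate, relaxed molecules of the two sides at PBE0-D3(BJ)/def2-SVP//B3LYP-D3(BJ)/def2-SVP in the gas phase. Going from B3LYP-D3(BJ)/def2-SVP to PBE0-D3(BJ)/def2-SVP//B3LYP-D3(BJ)/def2-SVP, in electronic energy in the gas phase, moves the barrier, counted from the separated molecules, by 0.2 kcal/mol: the two values count as about the same. What does the second basis set give? The saddle point now stands at a 19.2 kcal/mol barrier in electronic energy above the separated molecules at PBE0-D3(BJ)/def2-TZVP//B3LYP-D3(BJ)/def2-SVP in the gas phase. Between the two ends of the step the calculation places a -30.4 kcal/mol reaction energy in electronic energy between the separate, relaxed molecules of the two sides at PBE0-D3(BJ)/def2-TZVP//B3LYP-D3(BJ)/def2-SVP in the gas phase. Going from B3LYP-D3(BJ)/def2-SVP to PBE0-D3(BJ)/def2-TZVP//B3LYP-D3(BJ)/def2-SVP, in electronic energy in the gas phase, raises the barrier, counted from the separated molecules, by 4.7 kcal/mol.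

One level is left, ωB97M-V/def2-TZVP, and the same two questions apply to it. The climb is computed as a 21.3 kcal/mol barrier in electronic energy above the separated molecules at ωB97M-V/def2-TZVP//B3LYP-D3(BJ)/def2-SVP in the gas phase. For the step as a whole, the figure is a -32.1 kcal/mol reaction energy in electronic energy between the separate, relaxed molecules of the two sides at ωB97M-V/def2-TZVP//B3LYP-D3(BJ)/def2-SVP in the gas phase. Going from B3LYP-D3(BJ)/def2-SVP to ωB97M-V/def2-TZVP//B3LYP-D3(BJ)/def2-SVP, in electronic energy in the gas phase, raises the barrier, counted from the separated molecules, by 6.8 kcal/mol.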